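Notes to self on the addition of an aldehyde to a chlorinated diene. The forecaster could see the drawn structures, the list of bonds that change, the level and the medium. It could see no energy, no length and no bond order from the calculation.

The whole step, with labels, is `C/[CH:3]=[CH:2]/[CH:6]=[CH:4]/Cl.CC(C)[CH:1]=[O:5]>>CC(C)[C@@H:1]1[C@@H:3](C)[CH:2]=[CH:6][C@@H:4](Cl)[O:5]1`. For the naming, partner A is `C/[CH:3]=[CH:2]/[CH:6]=[CH:4]/Cl`, which bears C2, C3, C4 and C6, and partner B is `CC(C)[CH:1]=[O:5]`, which bears C1 and O5. On the drawing, C3 bears a methyl group, C4 bears the chlorine, and C1 bears the isopropyl group. Two bonds form: C3-C1 is a new bond between two carbons, and C4-O5 is a new bond between carbon and oxygen. In the product these two links close a ring of six atoms that holds one oxygen. C3-C2 drops to a single bond, C6-C4 drops to a single bond, C1-O5 drops to a single bond, and C2-C6 rises to a double bond. In the calculation the transition state is exo, with the reacting atoms in a ring of six atoms.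

Now the forecast, kept brief. The forecaster reasoned that the aldehyde has no strong acceptor group to help it. It reasoned that the methyl group on the diene would help only slightly, and that the chlorine would pull density away from its carbon and work against attack by oxygen there, but that last inference is mistaken, since lower density at a carbon would, if anything, favour attack by the nucleophilic carbonyl oxygen. The forecaster concluded that the electronic match of the two molecules would be poor, so the barrier was expected to be that of an uncatalysed addition of a plain aldehyde to a simple diene. On geometry, the forecaster thought that the overlap would be best between the methyl-bearing carbon and the carbonyl carbon. The new carbon-carbon contact was therefore expected to be the tighter one at the saddle point. The forecaster argued that oxygen would engage the chlorinated carbon only further down the path, so that contact was expected to be clearly longer. With one link advanced and the other still open, the forecaster judged that the overall position of the saddle point would be central.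

On to what the calculation has, geometry to start with. The optimised saddle point has C3-C1 measuring 2.05 Å at the transition state. The forecast of 2.05 Å for C3-C1 was exactly right, which counts as a hit. The other new contact is next, and the same structure shows C4-O5 measuring 1.99 Å. For this carbon-oxygen distance, the forecast of 2.45 Å for C4-O5 was 0.46 Å too long.

Lengths of two different kinds of bond are awkward to set side by side, which is where bond orders come in. A convention for these notes: by bond order is meant the Wiberg bond order in the IAO basis, by charge the IAO charge, at B3LYP-D3(BJ)/def2-SVP. In those terms, C3-C1 stands at 48% of its change in bond order at the transition state, and C4-O5 stands at 34% of its change in bond order. A single figure for the pair also exists: on average the two forming bonds stand at 41% of their change in bond order. Regarding where the saddle point lies on the path, the blind forecast that the transition state would be central holds: the saddle point is central.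

Charge is worth one line for later use: partner A has given up 0.20 e of charge at the transition state.

Energies close the notes. The convention: energies are given in electronic energy at ωB97X-D/def2-TZVP//B3LYP-D3(BJ)/def2-SVP in the gas phase, unless something else is named, and a barrier is counted from the separated molecules. The decomposition is available at the geometry level only, and there the 28.1 kcal/mol of electronic energy to distort partner A, the 16.7 kcal/mol of electronic energy to distort partner B and the electronic interaction energy of -21.4 kcal/mol between them add up to the barrier of 23.4 kcal/mol in electronic energy above the separated molecules at B3LYP-D3(BJ)/def2-SVP in the gas phase. For the overall change, the computed profile ends with a reaction energy of -27.8 kcal/mol in electronic energy between the separate, relaxed molecules of the two sides at ωB97X-D/def2-TZVP//B3LYP-D3(BJ)/def2-SVP in the gas phase. The climb itself comes out as a barrier in electronic energy above the separated molecules at ωB97X-D/def2-TZVP//B3LYP-D3(BJ)/def2-SVP in the gas phase that comes to 29.9 kcal/mol. The blind forecast of 30.0 kcal/mol for the barrier in electronic energy above the separated molecules at ωB97X-D/def2-TZVP//B3LYP-D3(BJ)/def2-SVP in the gas phase was 0.1 kcal/mol too high, which counts as a hit.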